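Which groups sit on the reacting atoms of `COc1ccc([C:9]#[N+:8][CH2-:7])cc1.NC(=O)[CH:4]=[CH2:3]>>COc1ccc([C:9]2=[N:8][CH2:7][C@H:4](C(N)=O)[CH2:3]2)cc1`? In the first reactant, C9 carries an aryl ring whose methoxy group stands para to C9, and C9 is triply bonded to N8. N8 bears a formal positive charge, and its other neighbour, the methylene end C7, bears a formal negative charge. In the second reactant, C3 is a terminal methylene with only hydrogens on it, and C4 carries the primary amide group, whose carbonyl carbon is bonded directly to C4.

Which atoms meet? C9 and C7 are the two ends of the three-atom chain C9, N8, C7, and C3 and C4 are the two carbons of the double bond. C9-C3 forms and C7-C4 forms, so the two reactants join at both ends in the same step.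

What closes? The product as drawn has a five-membered ring with one nitrogen in it. Going round that ring, C9 is bonded to N8, N8 to C7, C7 to C4, C4 to C3, and C3 back to C9. C9, N8 and C7 come from the first reactant, C3 and C4 from the second.

What becomes of the multiple bonds? C3-C4 drops to a single bond. The triple bond of the first reactant is a double bond in the product, and the product carries no formal charges.

Where do the groups end up? The aryl ring stays on C9. The amide group stays on C4, which is drawn as a stereocentre in the product. C3 and C7 are the two methylene groups of the ring: C3 stands between C9 and C4, and C7 stands between N8 and C4.

How high is the barrier to this ring closure?

Energies are electronic, at B3LYP-D3(BJ)/def2-SVP; the barrier is counted from the complex of the two partners; each number in a solvent rests on single points at the gas-phase geometries and is set against the gas phase; 0.5 kcal/mol or less counts as about the same. The calculation finds a barrier of 1.8 kcal/mol in the gas phase.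

With the conductor-like model, acetonitrile lowers the barrier by 0.1 kcal/mol; toluene lowers it by 0.1 kcal/mol: both count as about the same as in the gas phase.

With SMD, acetonitrile raises the barrier by 0.5 kcal/mol; toluene raises it by 0.3 kcal/mol: both count as about the same as in the gas phase.

For acetonitrile SMD leaves the barrier 0.6 kcal/mol above the conductor-like model's, the larger of the two gaps between the models.

By charge is meant the IAO charge. The labelled atoms are, as drawn, C9 with the aryl ring, N8 next to it, the methylene end C7, and the two doubly bonded carbons C3 and C4; at them C9-C3 and C7-C4 form, and C3-C4 drops to a single bond. At the transition state the labelled atoms bear about as much charge, signs aside, as at the reactant end of the path. In every 100 steps computed alike whose labelled atoms bear about as much charge, signs aside, at the transition state, acetonitrile in the conductor-like model lowers the barrier in 51, raises it in 16 and leaves it about the same in 33: this step belongs to the 33 with about the same barrier; in SMD acetonitrile leaves this step's barrier about the same.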